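Put the reaction on the board and read the groups at its reacting atoms as you find them drawn: `C[c:5]1[cH:6][cH:1]c(=O)o[cH:9]1.O=[N+]([O-])c1ccc([C:2]#[CH:4])cc1>>C[C:5]1=[CH:6][C@H:1]2C(=O)O[C@@H:9]1[C:2](c1ccc([N+](=O)[O-])cc1)=[CH:4]2`. As drawn, from left to right, this step is a Diels-Alder reaction of a 2-pyrone with an alkyne.

What do you see on the pyrone? You see a six-membered ring of five carbons and one oxygen, with a carbonyl group on the carbon beside that oxygen. C9 is the ring carbon bonded to the ring oxygen on its other side, and it carries a hydrogen. C1 is bonded to the carbonyl carbon and carries a hydrogen as well. C6 lies between C1 and C5, and C5, bonded to C9, carries the methyl group. And the alkyne? C2 carries a phenyl ring with a nitro group at the para position, and C4, the other end of the triple bond, carries a hydrogen.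

On the right you have a single molecule. Which bonds are new? Two bonds form: C1-C4 and C9-C2. Which are gone? No pair of atoms loses its link in this drawing; what differs is the order of certain bonds. Written with alternating double bonds, the pyrone has a double bond at C1-C6 and another at C5-C9; each drops to a single bond in the product, and C6-C5 rises to a double bond. C4-C2, a triple bond on the left, is a double bond on the right. C1 and C9 are bridgeheads in the product, with three bridges of two atoms running between them: C6 and C5, C4 and C2, and the carbonyl carbon with the ring oxygen.

The geometries come from B3LYP-D3(BJ)/def2-SVP and stay the same at both levels; by reaction energy is meant the difference between the separate, relaxed molecules of the two sides; the comparison is of electronic energies in the gas phase. The reaction energy of this step is -38.7 kcal/mol at B3LYP-D3(BJ)/def2-SVP, -41.0 kcal/mol at ωB97M-V/def2-TZVP: a shift of -2.3 kcal/mol. Within the class, over 389 counted steps, shifts run from -3.2 kcal/mol to -1.2 kcal/mol in eight cases of ten, with a median of -2.1 kcal/mol; among those counted, this step lies inside that span. With a further step of this class in hand, the estimate of the reaction energy at ωB97M-V/def2-TZVP is the value at B3LYP-D3(BJ)/def2-SVP less 2.1 kcal/mol, usually to within 1.1 kcal/mol, as far as that span reaches from the median; such a margin covers the move from one level to the other and says nothing of the error left at the second. Worked on this step, -38.7 kcal/mol less 2.1 kcal/mol makes -40.8 kcal/mol; the value computed at ωB97M-V/def2-TZVP is -41.0 kcal/mol, 0.2 kcal/mol away, inside the margin.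

How often such an estimate holds was counted on some computed cases of the class; for further cases it may hold less often.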